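`CC[N:7]=[N+:3]=[N-:5].CCCC[C:9]#[CH:2]>>CCCC[c:9]1[n:5][n:3][n:7](CC)[cH:2]1`

`CC[N:7]=[N+:3]=[N-:5].FC(F)(F)OC[C:9]#[CH:2]>>CC[n:7]1[n:3][n:5][c:9](COC(F)(F)F)[cH:2]1`

The two reactions drawn here belong to one class: read from left to right, each is a 1,3-dipolar cycloaddition of an azide to an alkyne.

Both reactions start from the same azide, ethyl azide, a chain of three nitrogen atoms: N7 carries the ethyl group, N3 is the central atom with the formal positive charge, and N5 is the terminal atom with the formal negative charge. The partner in each reaction is a terminal alkyne, with its triple bond between C2, which carries a hydrogen, and C9, which carries a side chain beginning with a methylene carbon. Two bonds form, N7-C2 and N5-C9, and no bond breaks as drawn. The atoms N7, N3, N5, C9 and C2 thereby close a five-membered ring. The methylene carbon on C9 is common to both alkynes, and the one change lies in the group attached to it: a propyl group in the propyl member, a trifluoromethoxy group bonded through its oxygen in the trifluoromethoxy member. This group stands on no reacting atom but on a neighbour of one; two bonds separate it from C9, with the methylene carbon between them. Each product is a triazole in which N7 bears the ethyl group, C2 bears its hydrogen, and C9, now bonded to N5, bears the side chain of its alkyne.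

A gap is called only where it is larger than 1.0 kcal/mol; both members' barriers are counted from the separated molecules; the energies in both media rest on the geometries optimised in the gas phase; the kind of energy and the level stay the same throughout: electronic energy, at B3LYP-D3(BJ)/def2-SVP.

In the gas phase, the propyl member has a barrier of 14.7 kcal/mol and the trifluoromethoxy member one of 11.1 kcal/mol; the trifluoromethoxy member's is the lower by 3.6 kcal/mol.

The barriers in a conductor-like polarizable continuum model of toluene are 15.8 kcal/mol for the propyl member and 12.3 kcal/mol for the trifluoromethoxy member; between the two lies a gap of 3.5 kcal/mol, the trifluoromethoxy member being the lower.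

The propyl member's barrier moves by +1.1 kcal/mol from the gas phase to the conductor-like model of toluene, the trifluoromethoxy member's by +1.2 kcal/mol; the gap, the trifluoromethoxy member's barrier less the propyl member's, goes from -3.6 kcal/mol to -3.5 kcal/mol: a move of 0.1 kcal/mol.

Among 420 counted pairs that 327 reactions of the class form, the median size of a barrier's move is 1.2 kcal/mol, that of a gap's move 0.2 kcal/mol; 0.5 kcal/mol or less holds for eight of ten gaps; of the 226 pairs whose gap is called in the gas phase, the order is kept in the conductor-like model of toluene by 201, turned round by none and too close to call for 25; this pair is among those counted.

If a further pair of this class is in question, the estimate of the gap in the conductor-like model of toluene is the gap in the gas phase, to within 0.5 kcal/mol in eight cases of ten; against a gap's 0.2 kcal/mol, a barrier's own median move is 1.2 kcal/mol: twice as much or more; these numbers leave aside how near the continuum model comes to the truth.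

This pair's own move of the gap, 0.1 kcal/mol, lies within the 0.5 kcal/mol of eight in ten; the pair's order holds: the trifluoromethoxy member has the lower barrier in the gas phase and in the conductor-like model of toluene.

How often such an estimate holds was counted on some computed cases of the class; for further cases it may hold less often.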